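Take a look at the drawing and ask what sits at the atoms that react: `O=[c:9]1[o:4][c:8](-c2ccc(F)o2)[n:1][s:7]1>>O=[C:9]=[O:4].Fc1ccc([C:8]#[N+:1][S-:7])o1`. As drawn, from left to right, this step is a loss of carbon dioxide from a 1,3,4-oxathiazol-2-one to a nitrile sulfide. What stands on the ring? C8 carries a fluorofuran group, joined through a furan carbon, and the furan oxygen lies between that carbon and the carbon bearing the fluorine. C9 carries a carbonyl oxygen outside the ring, and its two ring neighbours are O4 and S7. The heterocycle on the left has five ring atoms. Read round it as drawn, you meet C9, O4, C8, N1 and S7. Which bonds are gone? C8-O4 breaks and S7-C9 breaks, two bonds, both in the ring. And which are new? Between atoms that were apart, none. What you get on the right is two molecules. One is carbon dioxide, made of C9, O4 and the carbonyl oxygen, and there C9-O4 rises to a double bond. The other is the nitrile sulfide, an open chain with the fluorofuran group on C8. Its C8-N1 bond is drawn triple, N1 carries a formal positive charge, and S7, at the end of the chain, carries a formal negative charge. The energies are electronic, in the gas phase; reaction energies are differences between the separate, relaxed molecules of the two sides; one set of geometries, optimised at B3LYP-D3(BJ)/def2-SVP, serves both levels. From B3LYP-D3(BJ)/def2-SVP to ωB97M-V/def2-TZVP this step's reaction energy goes from 13.3 kcal/mol to 22.1 kcal/mol; that is a shift of +8.8 kcal/mol. For this class (261 counted steps), the median shift is +7.5 kcal/mol, with eight of ten between +6.1 kcal/mol and +9.0 kcal/mol; among those counted, this step lies inside that span. For a further step of this class, add 7.5 kcal/mol to its reaction energy at B3LYP-D3(BJ)/def2-SVP to estimate the one at ωB97M-V/def2-TZVP, give or take 1.5 kcal/mol, that span's farthest reach from its median; the margin is on the shift between the two levels alone, not on how accurate either level is. On this step: 13.3 kcal/mol plus 7.5 kcal/mol gives 20.8 kcal/mol; at ωB97M-V/def2-TZVP the calculation gives 22.1 kcal/mol, a gap of 1.3 kcal/mol, inside the margin.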